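Student: In this azide and this alkyne, which atoms end up joined, and what does each of them carry?

Tutor: Let us read the groups off the drawing: `FC(F)(F)c1ccc([N:2]=[N+:5]=[N-:7])cc1.C[C:8]#[CH:9]>>C[c:8]1[n:2](-c2ccc(C(F)(F)F)cc2)[n:5][n:7][cH:9]1`. On the left stand the azide `[N-:7]=[N+:5]=[N:2]c1ccc(C(F)(F)F)cc1` and propyne, `[CH:9]#[C:8]C`. In the azide, N2 is the nitrogen bonded to the benzene ring, and that ring has a trifluoromethyl group para to N2. N5 is the central nitrogen of the chain and carries a formal positive charge. N7 is the end nitrogen, with a formal negative charge and no substituent. In propyne, C8 is the inner alkyne carbon and bears the methyl group, and C9 is the end carbon and bears one hydrogen. On the right stands one molecule, the triazole `Cc1cnnn1-c1ccc(C(F)(F)F)cc1`. As drawn, from left to right, this step is a 1,3-dipolar cycloaddition of an azide to an alkyne.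

Now take the bonds atom by atom. Two bonds form: N2-C8 and N7-C9. The azide supplies a chain of three nitrogens and propyne a pair of carbons, and the product holds a five-membered ring. In that ring the nitrogen with the benzene ring is bonded directly to the carbon with the methyl group, and the carbon with the hydrogen is bonded to the end nitrogen of the former chain. The triple bond of propyne is gone, and C8-C9 stands in the product as a ring bond. N2-N5 and N5-N7 are drawn as ring bonds too. The formal charges on N5 and N7 are gone as well, and the product is drawn neutral.

Both levels are run on one set of geometries, from B3LYP-D3(BJ)/def2-SVP; electronic energies in the gas phase are used throughout; each reaction energy is taken between the separate, relaxed molecules of the two sides. For this step the calculation gives a reaction energy of -68.9 kcal/mol at B3LYP-D3(BJ)/def2-SVP and of -61.8 kcal/mol at B3LYP-D3(BJ)/def2-TZVP; the shift is +7.1 kcal/mol. In this class, with 427 steps counted, shifts run from +7.1 kcal/mol to +9.3 kcal/mol in eight cases of ten, with a median of +8.2 kcal/mol; among those counted, this step lies at the lower end of that span. On a further step of the class, the class's rule gives its reaction energy at B3LYP-D3(BJ)/def2-TZVP as the one at B3LYP-D3(BJ)/def2-SVP plus 8.2 kcal/mol, allowing 1.1 kcal/mol, that span's farthest reach from its median; that margin is on the change of level alone. Applied to this step, the rule turns -68.9 kcal/mol into -60.7 kcal/mol (plus 8.2 kcal/mol), where B3LYP-D3(BJ)/def2-TZVP gives -61.8 kcal/mol, a gap of 1.1 kcal/mol, inside the margin.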